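I start with what is drawn. The reactant is `[H]/[C-:8]=[C:3]1\CCC=[N+:9]1C`. N9 carries a methyl group and a formal positive charge. It sits in a five-membered ring, double-bonded to one ring carbon and single-bonded to C3. C3 is a ring carbon too, and it holds an exocyclic double bond to C8. C8 bears one hydrogen and the formal negative charge. On the other side of C3 there are two methylene groups, and these run round to the carbon that is double-bonded to N9.

Now the product, `C/[N:9]=C/CC[C:3]#[CH:8]`. The ring is gone. N9 keeps its methyl group and its double bond to carbon, and both formal charges have disappeared. C3 and C8 are now the two ends of a terminal alkyne, with the hydrogen still on C8. The two methylene groups link the alkyne to the imine carbon.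

So I commit to the bond changes. N9-C3 breaks. C3-C8 is drawn double on the left and triple on the right. Nothing else in the skeleton is touched. At the saddle point the reacting atoms form a ring of five atoms.

The saddle point and the minima on both sides were optimised at B3LYP-D3(BJ)/def2-SVP. Every other level here is a single point on those structures.

What is open? How high is the climb to open this ring? How much does that number move when the level changes? And what does the dispersion term alone do to it?

I need a convention before any energy: unless something else is named, an energy here is an electronic energy at B3LYP-D3(BJ)/def2-SVP in the gas phase, and a barrier is counted from the minimum at the reactant end of the path.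

The barriers come next, and I go through the levels one after another: keeping the structures of the saddle point and of the minima on both sides as B3LYP-D3(BJ)/def2-SVP gave them, the barrier in electronic energy above the minimum at the reactant end of the path in the gas phase is 6.4 kcal/mol at B3LYP-D3(BJ)/def2-SVP, 6.1 kcal/mol at B3LYP/def2-SVP, 5.5 kcal/mol at M06-2X/def2-TZVP and 5.3 kcal/mol at ωB97M-V/def2-TZVP.

Then the reaction energies, in the same sequence. For the geometry's own level the calculation gives a reaction energy in electronic energy between the minima at the two ends of the path at B3LYP-D3(BJ)/def2-SVP in the gas phase that comes to -25.9 kcal/mol. With the dispersion term left out it gives a reaction energy in electronic energy between the minima at the two ends of the path at B3LYP/def2-SVP//B3LYP-D3(BJ)/def2-SVP in the gas phase that comes to -27.7 kcal/mol. The next level gives a reaction energy in electronic energy between the minima at the two ends of the path at M06-2X/def2-TZVP//B3LYP-D3(BJ)/def2-SVP in the gas phase that comes to -30.9 kcal/mol. The remaining level gives a reaction energy in electronic energy between the minima at the two ends of the path at ωB97M-V/def2-TZVP//B3LYP-D3(BJ)/def2-SVP in the gas phase that comes to -29.3 kcal/mol.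

Now the shifts of the barrier against the geometry's own level. I take the dispersion term by itself: at B3LYP-D3(BJ)/def2-SVP, in electronic energy, the D3(BJ) dispersion term moves the barrier, counted from the minimum at the reactant end of the path, by 0.3 kcal/mol, which counts as about the same. Then I change the level, and the calculation says that going from B3LYP-D3(BJ)/def2-SVP to M06-2X/def2-TZVP//B3LYP-D3(BJ)/def2-SVP, in electronic energy in the gas phase, moves the barrier, counted from the minimum at the reactant end of the path, by 0.9 kcal/mol, which counts as about the same. For the remaining level the calculation says that going from B3LYP-D3(BJ)/def2-SVP to ωB97M-V/def2-TZVP//B3LYP-D3(BJ)/def2-SVP, in electronic energy in the gas phase, lowers the barrier, counted from the minimum at the reactant end of the path, by 1.1 kcal/mol.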